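`C[C@@:3]1(c2cccc([N+](=O)[O-])c2)[CH:9]=[CH:5][CH2:1]1>>C/[C:3](c1cccc([N+](=O)[O-])c1)=[CH:9]/[CH:5]=[CH2:1]`

`C[C@@:3]1(CO)[CH:9]=[CH:5][CH2:1]1>>C/[C:3](CO)=[CH:9]/[CH:5]=[CH2:1]`

The two reactions drawn here belong to one class: read from left to right, each is an electrocyclic ring opening of a cyclobutene.

One group is swapped between the two drawings: the 3-nitrophenyl member carries a 3-nitrophenyl group on C3, where the hydroxymethyl member carries a hydroxymethyl group. The rest of the two molecules is drawn alike. The 3-nitrophenyl group is a benzene ring joined to C3 through one ring carbon, with a nitro group meta to that carbon. The hydroxymethyl group is a methylene joined to C3, with a hydroxyl on it. Each starting molecule is a ring of four carbon atoms with one double bond. Going round the ring in both members, C3 holds a methyl group and the swapped group, C9 and C5 are the two alkene carbons, and C1 is the methylene that closes the ring back onto C3. The ring opens at C3-C1, which breaks. C9-C5 drops to a single bond. C3-C9 rises to a double bond, and C5-C1 rises to a double bond. The swapped group sits directly on C3, an atom that loses a bond. Each product is an open-chain diene, with C1 as its bare methylene end and C3 as the other end, still holding the methyl group and the swapped group.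

Each structure is optimised at B3LYP-D3(BJ)/def2-SVP, and the harmonic frequencies are computed on it at the same level; the level B3LYP-D3(BJ)/def2-SVP and the gas phase hold for every barrier here; a gap is called only where it is larger than 1.0 kcal/mol; either member's barrier starts from the reactant at its lowest located minimum; to get the zero-point-corrected energy, the harmonic vibrations' zero-point energy is added to the electronic energy.

In electronic energy the barrier is 32.7 kcal/mol for the 3-nitrophenyl member and 33.9 kcal/mol for the hydroxymethyl member; between the two lies a gap of 1.2 kcal/mol, the 3-nitrophenyl member being the lower.

The barriers in the zero-point-corrected energy are 30.5 kcal/mol for the 3-nitrophenyl member and 32.1 kcal/mol for the hydroxymethyl member; the 3-nitrophenyl member's is the lower by 1.6 kcal/mol.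

With the change of the kind of energy the 3-nitrophenyl member's barrier moves by -2.2 kcal/mol and the hydroxymethyl member's by -1.8 kcal/mol; the hydroxymethyl member's barrier less the 3-nitrophenyl member's makes a gap of +1.2 kcal/mol before the change and of +1.6 kcal/mol after, a move of 0.4 kcal/mol.

Among 177 counted pairs that 120 reactions of the class form, a single barrier moves by a median of 1.8 kcal/mol, the gap of a pair by a median of 0.1 kcal/mol, signs left aside; eight of ten gaps keep within 0.3 kcal/mol; 110 of the pairs have a gap that is called in electronic energy: in the zero-point-corrected energy the order is kept in 109 of these, turned round in none and too close to call in 1; the count holds this pair too.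

Turning to a further pair of the class, the estimate of the gap in the zero-point-corrected energy is the gap in electronic energy, to within 0.3 kcal/mol in eight cases of ten; the barriers themselves move at least twice as far: 1.8 kcal/mol in the median against 0.1 kcal/mol; what is counted is how the change of the kind of energy carries through a pair, not the error of the harmonic treatment.

This pair's own move of the gap, 0.4 kcal/mol, lies beyond the 0.3 kcal/mol of eight in ten; the order of the two holds, with the 3-nitrophenyl member the lower in electronic energy as in the zero-point-corrected energy.

How often such an estimate holds was counted on some computed cases of the class; for further cases it may hold less often.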